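`C/[CH:1]=[C:9](\C)[C:4](=O)[CH:7]=O`

A: What does it do to a formyl shift that closes a cyclopropanone ring when the group on C9 is changed from methyl to hydroxy?
B: Show me the two reactions.
A: The methyl member is `C/[CH:1]=[C:9](\C)[C:4](=O)[CH:7]=O>>C[C@@H:1]1[C:4](=O)[C@@:9]1(C)[CH:7]=O`, the hydroxy member is `C/[CH:1]=[C:9](\O)[C:4](=O)[CH:7]=O>>C[C@@H:1]1[C:4](=O)[C@@:9]1(O)[CH:7]=O`. In each reactant C1 and C9 share the double bond, C9 is bonded to the ketone carbon C4, and C4 carries the formyl carbon C7. In each product C1, C4 and C9 make a three-membered ring, and C7 sits on C9.
B: Then C4-C1 forms, C9-C7 forms and C4-C7 breaks. The four reacting atoms make a ring of four at the saddle point. Where does the varied group sit?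
A: On C9 itself, an atom that receives a new bond.
B: How high is the barrier, and does the swap shift it? Which numbers are these?
A: On conventions, the level is B3LYP-D3/TZVP in the gas phase and the energies are given in electronic energy, unless something else is named; a barrier is counted from the reactant as the data set optimised it on its own. The energies are the RGD1 data set's own, at B3LYP-D3/TZVP; the set assigned each saddle point to its reaction with a trained classifier and reports no path followed from any of them at a DFT level; bond orders and charges are ours, at B3LYP-D3(BJ)/def2-SVP on the data set's geometries.
B: And the two climbs?
A: The calculation gives this result: the barrier in electronic energy at B3LYP-D3/TZVP in the gas phase (above the reactant as the data set optimised it on its own) of the hydroxy member and that of the methyl member lie 0.0 kcal/mol apart, which counts as about the same.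
B: Now the saddle points. The bond to C9 is the one I ask about next. How long is C9-C7 in each member?
A: By the calculation, C9-C7 at the transition state of the methyl member, 2.26 Å, is longer than that bond at the transition state of the hydroxy member, 2.22 Å.
B: And within each member, how does it stand beside the ring-closing bond?
A: For methyl, C9-C7 at the transition state of the methyl member, 2.26 Å, is longer than C4-C1, 1.63 Å. For hydroxy, C4-C1 at the transition state of the hydroxy member, 1.66 Å, is shorter than C9-C7, 2.22 Å.
B: Lengths are one thing. How far has each bond changed?
A: A word on the scale: bond orders are Wiberg bond orders in the IAO basis, at B3LYP-D3(BJ)/def2-SVP on the data set's geometries. In the methyl member, at the transition state of the methyl member, C4-C1 is further along than C9-C7, and C4-C1 is further along than C4-C7 at the transition state of the methyl member.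
B: The hydroxy member?
A: There, at the transition state of the hydroxy member, C9-C7 is less advanced than C4-C1, and at the transition state of the hydroxy member, C4-C7 is less advanced than C4-C1.
B: What else can be set side by side?
A: From the calculation, the two members are about the same in the C4-C7 distance, the share of its change in bond order that C4-C1 has made, the share of its change in bond order that C9-C7 has made and the share of its change in bond order that C4-C7 has made, all at the transition state. As to position, the transition state is central in both members.
B: That leaves the product side. What does the step cost in each case?
A: The calculation finds that the reaction energy in electronic energy at B3LYP-D3/TZVP in the gas phase (between the molecules of the two sides, each as the data set optimised it on its own) for the methyl member, 19.0 kcal/mol, is lower than that for the hydroxy member, 27.9 kcal/mol.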